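`CC[CH2:4][C@:7]([O-:5])([O:8]C)[C:6](CC)=[O:3]`

In the reactant as drawn, C7 bears four groups: the negatively charged oxygen O5, the methoxy oxygen O8, the methylene carbon C4 of a propyl chain, and the neighbouring carbon C6. C6 is a ketone carbon: it carries the carbonyl oxygen O3 and an ethyl group, and it is bonded to C7. The formal negative charge thus stands on O5, on the carbon next to the carbonyl group. The step as drawn is `CC[CH2:4][C@:7]([O-:5])([O:8]C)[C:6](CC)=[O:3]>>CC[CH2:4][C@:6](CC)([C:7](=[O:5])[O:8]C)[O-:3]`. The step drawn here, read from left to right, is a 1,2-shift of a carbon group in the alkoxide adduct of an aliphatic 1,2-diketone, the migration step of the benzilic ester rearrangement. Two bonds are drawn to form or break at C4: C4-C6 forms and C7-C4 breaks, so the propyl chain passes from C7 to the adjacent C6. In the product as drawn, O5-C7 rises to a double bond, C6-O3 drops to a single bond, and the formal negative charge stands on O3. C7 has become the carbon of an ester group that keeps O8, while C6 bears the propyl chain, the ethyl group, O3 and that ester group. C6 and C7 remain bonded in both structures. Open are the place of the transition state on the path, its height and the extent of bond change there.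

Throughout, energies are given in electronic energy at B3LYP-D3(BJ)/ma-def2-SVP (with p functions on hydrogen) in a conductor-like polarizable continuum model of water and a barrier is counted from the minimum at the reactant end of the path, unless something else is named; the geometries were optimised in that medium too. The bond orders are of Wiberg's kind, in the IAO basis and the charges are IAO charges. For C4 and its two carbon neighbours C7 and C6, the point at 27% of the stretch of the path in which the bonds change has an electronic energy at B3LYP-D3(BJ)/ma-def2-SVP (with p functions on hydrogen) in a conductor-like polarizable continuum model of water of 14.2 kcal/mol above the minimum at the reactant end of the path, with 2.29 Å for C4-C6 (bond order 0.12), 1.86 Å for C7-C4 (0.66). Where does the transition state lie? The transition state lies at 43% of the stretch of the path in which the bonds change. What lengths and bond orders do C4-C6 and C7-C4 have at that point? The point at 43% of the stretch of the path in which the bonds change has an electronic energy at B3LYP-D3(BJ)/ma-def2-SVP (with p functions on hydrogen) in a conductor-like polarizable continuum model of water of 17.9 kcal/mol above the minimum at the reactant end of the path, with 2.23 Å for C4-C6 (bond order 0.27), 2.10 Å for C7-C4 (0.40). How high is the barrier? The climb comes out as a barrier of 17.9 kcal/mol above the minimum at the reactant end of the path, in electronic energy at B3LYP-D3(BJ)/ma-def2-SVP (with p functions on hydrogen) in a conductor-like polarizable continuum model of water, beside a barrier of 20.9 kcal/mol above the minimum at the reactant end of the path, in electronic energy at ωB97M-V/def2-TZVP//B3LYP-D3(BJ)/ma-def2-SVP (with p functions on hydrogen) in a conductor-like polarizable continuum model of water. How far has the bond change gone at the transition state? The two forming and breaking bonds have made 43% of their change in bond order at the transition state, on average: by that measure (under 40% early, over 60% late) it is central; where it lies on the way, in per cent of the stretch, is another measure. The path has a single stage. On the other side of the transition state, C4 is examined again: the point at 75% of the stretch of the path in which the bonds change has an electronic energy at B3LYP-D3(BJ)/ma-def2-SVP (with p functions on hydrogen) in a conductor-like polarizable continuum model of water of 9.4 kcal/mol above the minimum at the reactant end of the path, with 1.91 Å for C4-C6 (bond order 0.67), 2.33 Å for C7-C4 (0.10). The point at 75% of that stretch is not the path's end: its energy stands 17.5 kcal/mol above the minimum at the product end of the path. The step has a reaction energy of -8.1 kcal/mol between the minima at the two ends of the path, in electronic energy at B3LYP-D3(BJ)/ma-def2-SVP (with p functions on hydrogen) in a conductor-like polarizable continuum model of water.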